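How much does the barrier of this step depend on the level of theory I pick?

Let us begin with the bonds. Two have to be made in `COC(=O)[CH:6]=[N+:7]=[N-:2].c1coc([C:4]#[CH:9])n1>>COC(=O)[C@H:6]1[N:7]=[N:2][CH:9]=[C:4]1c1ncco1`: C6-C4 and N2-C9. C6 is the carbon that carries the ester group in the first molecule, and N2 is the end nitrogen of its chain C6, N7, N2. C4 is the alkyne carbon that carries the oxazole ring, and C9 is the end carbon of the alkyne, with its hydrogen. Nothing comes apart entirely: C6-N7 drops to a single bond, and C4-C9, drawn triple on the left, stands double in the product. The formal charges on N7 and N2 are gone on the right, where C6, N7, N2, C9 and C4 make up a ring of five atoms.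

The step drawn here, read from left to right, is a 1,3-dipolar cycloaddition of a diazo compound to an alkyne.

Now, where does a barrier for this step come from? The saddle point and the minima on both sides were optimised at B3LYP-D3(BJ)/def2-SVP in gas phase. At that saddle point the reacting atoms form a ring of five atoms, and the carbonyl group on C6 is s-trans, with its oxygen on the side of its bond to C6 away from the double bond C6-N7. Every other level you meet below is a single point on those structures. That leaves two plain questions. What barrier does each level assign to this saddle point? And how far does each one stand from the barrier at the geometry's own level?

One convention before any number: read every energy as electronic energy at B3LYP-D3(BJ)/def2-SVP in the gas phase unless the sentence names something else, and every barrier as measured from the separated molecules.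

Start with the level of the geometry itself, where the step has a barrier of 13.4 kcal/mol at B3LYP-D3(BJ)/def2-SVP in the gas phase, in electronic energy, above the separated molecules. Keep that functional and change the basis set, and the step has a barrier of 12.3 kcal/mol at B3LYP-D3(BJ)/6-31G(d)//B3LYP-D3(BJ)/def2-SVP in the gas phase, in electronic energy, above the separated molecules. Now keep that basis set and change the functional: this saddle point carries a barrier of 15.5 kcal/mol at M06-2X/6-31G(d)//B3LYP-D3(BJ)/def2-SVP in the gas phase, in electronic energy, above the separated molecules. The last single point, with another functional and another basis set, assigns a barrier of 15.6 kcal/mol at PBE0-D3(BJ)/def2-TZVP//B3LYP-D3(BJ)/def2-SVP in the gas phase, in electronic energy, above the separated molecules.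

What about the other end of the path, the product against the two starting molecules? The geometry's own level assigns a -50.8 kcal/mol reaction energy at B3LYP-D3(BJ)/def2-SVP in the gas phase, in electronic energy, between the separate, relaxed molecules of the two sides. The second level in our order assigns a -54.3 kcal/mol reaction energy at B3LYP-D3(BJ)/6-31G(d)//B3LYP-D3(BJ)/def2-SVP in the gas phase, in electronic energy, between the separate, relaxed molecules of the two sides. The third brings a -55.2 kcal/mol reaction energy at M06-2X/6-31G(d)//B3LYP-D3(BJ)/def2-SVP in the gas phase, in electronic energy, between the separate, relaxed molecules of the two sides. The fourth brings a -55.5 kcal/mol reaction energy at PBE0-D3(BJ)/def2-TZVP//B3LYP-D3(BJ)/def2-SVP in the gas phase, in electronic energy, between the separate, relaxed molecules of the two sides.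

Back to your question, then, taking the barriers in the same order and setting each against the geometry's own level. With the basis set changed, from B3LYP-D3(BJ)/def2-SVP to B3LYP-D3(BJ)/6-31G(d)//B3LYP-D3(BJ)/def2-SVP the barrier, counted from the separated molecules, falls by 1.1 kcal/mol; both barriers are in electronic energy in the gas phase. With the functional changed as well, from B3LYP-D3(BJ)/def2-SVP to M06-2X/6-31G(d)//B3LYP-D3(BJ)/def2-SVP the barrier, counted from the separated molecules, rises by 2.1 kcal/mol; both barriers are in electronic energy in the gas phase. And for the last single point, from B3LYP-D3(BJ)/def2-SVP to PBE0-D3(BJ)/def2-TZVP//B3LYP-D3(BJ)/def2-SVP the barrier, counted from the separated molecules, rises by 2.2 kcal/mol; both barriers are in electronic energy in the gas phase.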